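`CC(C)(C)[C@H:7]([CH:9]=[CH2:1])[N+:8](C)(C)[O-:6]>>CC(C)(C)/[CH:7]=[CH:9]/[CH2:1][O:6][N:8](C)C`

`COC(OC)[C@H:7]([CH:9]=[CH2:1])[N+:8](C)(C)[O-:6]>>COC(OC)/[CH:7]=[CH:9]/[CH2:1][O:6][N:8](C)C`

The two reactions shown share their class: either one, taken from left to right as drawn, is a [2,3]-Meisenheimer rearrangement of an allylic amine oxide.

The tert-butyl member and the dimethoxymethyl member share the same five reacting atoms, C1, C9, C7, N8 and O6, and the same bond changes among them. On the left-hand side of each stands a chiral amine oxide. N8 bears a formal positive charge and carries two methyl groups, C7 and O6, and O6 bears a formal negative charge. C7 is the stereocentre, and it also carries a vinyl group, in which C9 is doubly bonded to the terminal carbon C1. On the right-hand side stands an uncharged molecule in which O6 links N8 to C1. The right-hand side has the new bond C1-O6, and the bond C7-N8 is lost. C9-C7 rises to a double bond, and C1-C9 drops to a single bond.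

The one group that is changed is the substituent on C7: a tert-butyl group in the tert-butyl member, a dimethoxymethyl group in the dimethoxymethyl member. On each side of each reaction this group sits directly on C7, an atom whose bonds change. On the left-hand side that atom is bonded to N8; on the right-hand side it is a carbon of the double bond to C9. C1 and O6 lie further off.

Which member has the lower, that is the more negative, reaction energy is said only for differences above 1.0 kcal/mol; either member's reaction energy is a difference between the reactant and the product, each at its lowest located minimum: right-hand side less left-hand side; the same structures, those optimised at B3LYP-D3(BJ)/def2-SVP, are used at both levels; the reaction energies compared are electronic ones, for the gas phase.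

At M06-2X/def2-TZVP, -19.3 kcal/mol is computed as the reaction energy of the tert-butyl member, -11.4 kcal/mol as that of the dimethoxymethyl member; the tert-butyl member's reaction energy is the lower of the two, by 7.9 kcal/mol.

At ωB97M-V/def2-TZVP the reaction energy of the tert-butyl member is -19.6 kcal/mol and that of the dimethoxymethyl member -11.5 kcal/mol; the two differ by 8.1 kcal/mol, with the tert-butyl member the lower.

On paper, the dimethoxymethyl member's reaction forwards and the tert-butyl member's backwards add up to an exchange, whose energy is the dimethoxymethyl member's reaction energy less the tert-butyl member's.

Between M06-2X/def2-TZVP and ωB97M-V/def2-TZVP the shifts in reaction energy are -0.3 kcal/mol for the tert-butyl member, -0.1 kcal/mol for the dimethoxymethyl member; with its sign, the difference is +7.9 kcal/mol before and +8.1 kcal/mol after the change, 0.2 kcal/mol apart.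

From 81 reactions of this class 128 pairs were formed and counted: the median shift of a reaction energy is 0.8 kcal/mol in size, the median change of a difference 0.3 kcal/mol; eight in ten differences change by 0.5 kcal/mol or less; 79 pairs can be ranked at M06-2X/def2-TZVP, and at ωB97M-V/def2-TZVP the ranking is unchanged in 72, reversed in none and lost, as too close, in 7; this pair is one of the pairs counted for the class.

In the case of one more pair from this class, the difference at ωB97M-V/def2-TZVP can be put equal to the one at M06-2X/def2-TZVP, a rule that is off by 0.5 kcal/mol or less eight times out of ten; in 72 of the 79 ranked pairs the lower member stays the same; for a single reaction energy the median shift is 0.8 kcal/mol: at least twice a difference's 0.3 kcal/mol; what is measured is the change of level, not the error of either level.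

This pair: a change of 0.2 kcal/mol in the difference, within the 0.5 kcal/mol that covers eight pairs in ten; the ranking is the same both times: the tert-butyl member lies lower at M06-2X/def2-TZVP and at ωB97M-V/def2-TZVP.

How often such an estimate holds was counted on some computed cases of the class; for further cases it may hold less often.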